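Bonds to account for in `C[BH-:1](C)[O+:2]=[C:7](c1ccoc1)C1CC1>>C[B:1](C)[O:2][C@H:7](c1ccoc1)C1CC1`: H1-C7 has to form and B1-H1 has to break. The step drawn here, read from left to right, is a hydride shift from boron to carbon in the Lewis adduct of a borane and a carbonyl compound.

Reading the left side atom by atom. B1 carries two methyl groups and H1, and it has a formal minus charge. B1 is joined to O2, which has a formal plus charge and a double bond to C7. C7 has two further substituents: a five-membered ring with one oxygen in it, and a three-membered ring of carbons. Neither ring has a labelled atom and neither ring changes between the two drawings, so I can leave them aside when tracking bonds.

Now the right side. B1 has lost H1 and keeps its two methyl groups and O2, so it has three neighbours and no formal charge. C7 now has four neighbours, the former H1, O2 and the two rings, and it is drawn as a stereocentre with one definite configuration. C7-O2 drops to a single bond. B1-O2 is drawn single on both sides, and the formal charges on B1 and O2 are gone. The drawings fix the bookkeeping; the path itself they leave open.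

Conventions for the numbers below: the level is B3LYP-D3(BJ)/def2-SVP in the gas phase, the energies are given in electronic energy and a barrier is counted from the minimum at the reactant end of the path, unless something else is named. For the bonds, the bond orders are of Wiberg's kind, in the IAO basis and the charges are IAO charges.

Where does the transition state lie? The transition state comes at 22% of the stretch of the path in which the bonds change. The atom to look at there is H1, with its bonds to B1 and C7. 22% of the way along the stretch of the path in which the bonds change, the electronic energy at B3LYP-D3(BJ)/def2-SVP in the gas phase lies 10.1 kcal/mol above the minimum at the reactant end of the path; H1-C7 measures 1.88 Å (bond order 0.13), B1-H1 measures 1.28 Å (0.74).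

How high is that climb? The calculation gives a 10.1 kcal/mol barrier at B3LYP-D3(BJ)/def2-SVP in the gas phase, in electronic energy, above the minimum at the reactant end of the path. Right beside it stands an 8.4 kcal/mol barrier at ωB97M-V/def2-TZVP//B3LYP-D3(BJ)/def2-SVP in the gas phase, in electronic energy, above the minimum at the reactant end of the path.

How far have the two changing bonds moved in bond order at that saddle point? At the transition state the two forming and breaking bonds stand, on average, at 17% of their change in bond order; under 40% counts as early and over 60% as late, so it is early; the per cent of the stretch measures something else, the place on the way. The path has a single stage.

Next stop on the path: H1 again, with the same two partners, C7 and B1. 78% of the way along the stretch of the path in which the bonds change, the electronic energy at B3LYP-D3(BJ)/def2-SVP in the gas phase lies 11.9 kcal/mol below the minimum at the reactant end of the path; H1-C7 measures 1.14 Å (bond order 0.80), B1-H1 measures 1.80 Å (0.09). At 78% of that stretch the path is not yet at its end: the energy there lies 25.5 kcal/mol above the minimum at the product end of the path. The step as a whole has a -37.4 kcal/mol reaction energy at B3LYP-D3(BJ)/def2-SVP in the gas phase, in electronic energy, between the minima at the two ends of the path.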